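`C=C/[CH:6]=[N+:3](\C)[CH2-:4].C[C:9]#[C:7]CO`

Let us put one position on the board: the group on C7. Four groups are tried there: hydroxymethyl, methylthio, methoxy and trifluoromethyl. Everything else on the board stays as it is. The molecule that never varies is `C=C/[CH:6]=[N+:3](\C)[CH2-:4]`, where N3 carries a methyl group, a double bond to C6 and a single bond to the methylene end C4, and where C6 carries a vinyl group. We keep its formal charges in view: plus on N3, minus on C4. Across from it stands an alkyne, and for the hydroxymethyl member that alkyne is `C[C:9]#[C:7]CO`, with a methyl group on C9 and the varied group on C7.

Now we write the whole step for that member: `C=C/[CH:6]=[N+:3](\C)[CH2-:4].C[C:9]#[C:7]CO>>C=C[C@@H:6]1[N:3](C)[CH2:4][C:9](C)=[C:7]1CO`. Two bonds form, C6-C7 and C4-C9. C6-N3 drops to a single bond. C7-C9 is drawn triple in the alkyne and double in the product. The product holds a ring of five atoms, and we can walk around it: from N3 to C4, from C4 to C9, from C9 to C7, from C7 to C6 and back to N3. The vinyl group stays on C6, and the varied group stays on C7, a ring carbon of the new double bond. Every member shares this scheme, and in every member the reacting atoms form a ring of five atoms at the transition state.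

What differs, then? Only the alkyne, and there only the group on C7. The other three alkynes are `C[C:9]#[C:7]SC`, `C[C:9]#[C:7]OC` and `C[C:9]#[C:7]C(F)(F)F`. C7 is itself one of the two alkyne carbons that take up a new bond, and C9, the other one, carries the same methyl group in all four. The varied group sits directly on a reacting atom. The atom that touches C7 gives us a grouping. In the hydroxymethyl and trifluoromethyl members that atom is a carbon, bearing a hydroxyl group in the one and three fluorines in the other. In the methylthio member it is a sulfur, in the methoxy member an oxygen, and each of those two carries a methyl group.

Two questions stand open. How high is the barrier for each member? And which other quantity changes from member to member along with it?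

Before any energy comes in, we fix the convention: unless the sentence names something else, read every energy as electronic energy at ωB97M-V/def2-TZVP on geometries from B3LYP-D3(BJ)/def2-SVP in the gas phase and every barrier as measured from the separated molecules. With that agreed, the calculation lines the members up, in rising order of the barrier in electronic energy above the separated molecules at ωB97M-V/def2-TZVP//B3LYP-D3(BJ)/def2-SVP in the gas phase: the trifluoromethyl member, -2.7 kcal/mol; the methylthio member, -0.4 kcal/mol; the hydroxymethyl member, 0.8 kcal/mol; the methoxy member, 2.6 kcal/mol.

We take one quantity at a time, and the reaction energy comes onto the board next. The computed values stand, in rising order of the reaction energy in electronic energy between the separate, relaxed molecules of the two sides at ωB97M-V/def2-TZVP//B3LYP-D3(BJ)/def2-SVP in the gas phase: the methoxy member, -90.4 kcal/mol; the trifluoromethyl member, -87.2 kcal/mol; the methylthio member, -83.8 kcal/mol, and the hydroxymethyl member, -83.6 kcal/mol, about the same. Does the reaction energy go along with the barrier here? Among the four members, in three of the five pairs that differ in both, the lower barrier in electronic energy above the separated molecules at ωB97M-V/def2-TZVP//B3LYP-D3(BJ)/def2-SVP in the gas phase goes with the higher reaction energy between the separate, relaxed molecules of the two sides, in the other two with the lower: the two do not go one way together; in one further pair the barrier differs though the reaction energy does not. Now we turn to the geometry of the saddle point, and C4-C9 is the bond to take up next. In the optimised structures the members fall, in rising order of the length of C4-C9 at the transition state: the hydroxymethyl member, 2.35 Å, and the methylthio member, 2.36 Å, about the same; the methoxy member, 2.50 Å, and the trifluoromethyl member, 2.52 Å, about the same. Does this distance go along with the barrier? Among the four members, in two of the four pairs that differ in both, the lower barrier in electronic energy above the separated molecules at ωB97M-V/def2-TZVP//B3LYP-D3(BJ)/def2-SVP in the gas phase goes with the shorter C4-C9 distance at the transition state, in the other two with the longer: the two do not go one way together; in two further pairs the barrier differs though that distance does not.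

Next we ask how far the forming bonds have come, and for that we need a convention: the bond orders are of Wiberg's kind, in the IAO basis, at B3LYP-D3(BJ)/def2-SVP. As for the position on the path, the transition state is early in all four members. Member by member, on average the two forming bonds stand at 20% of their change in bond order at the transition state of the hydroxymethyl member, and on average the two forming bonds stand at 18% of their change in bond order at the transition state of the methylthio member. For the remaining pair, on average the two forming bonds stand at 19% of their change in bond order at the transition state of the methoxy member, and on average the two forming bonds stand at 14% of their change in bond order at the transition state of the trifluoromethyl member. How evenly do the two forming bonds change across the series? Here the calculation ranks the members, in rising order of the synchronicity at the transition state: the methylthio member, 0.75; the hydroxymethyl member, 0.83, and the trifluoromethyl member, 0.85, about the same; the methoxy member, 0.97. We look at two members on their own. Which of the two new bonds has come further in the methoxy member? C4-C9 and C6-C7 are about equally far along at the transition state of the methoxy member. And in the trifluoromethyl member? At the transition state of the trifluoromethyl member, C4-C9 and C6-C7 are about equally far along.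

That leaves C6-C7, and C7, the atom with the varied group, is one end of this bond. In the optimised structures we read C6-C7 measuring 2.58 Å at the transition state of the hydroxymethyl member and C6-C7 measuring 2.69 Å at the transition state of the methylthio member. The remaining two members show C6-C7 measuring 2.46 Å at the transition state of the methoxy member and C6-C7 measuring 2.66 Å at the transition state of the trifluoromethyl member. Does this distance go along with the barrier? Among the four members, in every pair that differs in both, the lower barrier in electronic energy above the separated molecules at ωB97M-V/def2-TZVP//B3LYP-D3(BJ)/def2-SVP in the gas phase goes with the longer C6-C7 distance at the transition state; in one further pair the barrier differs though that distance does not.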